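Bonds to make, reading off `C[C:5]#[N+:7][CH2-:3].CC/[CH:8]=[N:6]/C>>CC[C@@H:8]1[C:5](C)=[N:7][CH2:3][N:6]1C`: C5-C8 forms, joining the methyl-bearing carbon of the ylide to the imine carbon that carries the ethyl group, and C3-N6 forms, joining the methylene end to the imine nitrogen with its methyl group. Bonds to break: none outright. C8-N6 drops to a single bond, and the triple bond of the ylide is drawn double in the product. The formal charges, minus on C3 and plus on N7, are gone on the product side. The product is a five-membered ring holding both nitrogens. As drawn, from left to right, this step is a 1,3-dipolar cycloaddition of a nitrile ylide to an imine.

Questions for later me: how high is the barrier to this saddle point? Counted from what? And does the value stay put when the same geometries go to other levels, or when a continuum medium is switched on?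

Conventions before any energy: energies are given in electronic energy at ωB97M-V/def2-TZVP//B3LYP-D3(BJ)/def2-SVP in the gas phase and a barrier is counted from the separated molecules, unless something else is named. Reaching the saddle point costs a barrier that comes to 6.9 kcal/mol in electronic energy above the separated molecules at ωB97M-V/def2-TZVP//B3LYP-D3(BJ)/def2-SVP in the gas phase. The two partners also form a complex at the reactant end of the path, and that minimum is a second place to start counting. Starting there, the saddle point carries a barrier that comes to 10.8 kcal/mol in electronic energy above the complex of the two partners at ωB97M-V/def2-TZVP//B3LYP-D3(BJ)/def2-SVP in the gas phase. Same saddle point, two zeros. How far apart do the two zeros lie at the level of the geometry? Counted from the complex of the two partners the barrier in electronic energy at B3LYP-D3(BJ)/def2-SVP in the gas phase is 4.9 kcal/mol higher than counted from the separated molecules. The depth of the complex is no sharp number here: in a double-zeta basis close partners borrow each other's basis functions, and that lowers both the complex and the transition state by a few kcal/mol against the separated molecules.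

Now the zero stays on the separated molecules, and the level is what varies. With the saddle point and the minima on both sides kept as optimised at B3LYP-D3(BJ)/def2-SVP, the barrier in electronic energy above the separated molecules in the gas phase comes to 4.9 kcal/mol at B3LYP-D3(BJ)/def2-SVP, 6.3 kcal/mol at M06-2X/6-311+G(d,p), 7.6 kcal/mol at M06-2X/def2-TZVP, 4.1 kcal/mol at PBE0-D3(BJ)/def2-SVP and 6.9 kcal/mol at ωB97M-V/def2-TZVP. Next, each shift on its own, with the level of the geometry as reference. Set against B3LYP-D3(BJ)/def2-SVP, M06-2X/6-311+G(d,p)//B3LYP-D3(BJ)/def2-SVP raises the barrier, counted from the separated molecules, by 1.4 kcal/mol; both barriers are in electronic energy in the gas phase. Same functional, other basis set: set against B3LYP-D3(BJ)/def2-SVP, M06-2X/def2-TZVP//B3LYP-D3(BJ)/def2-SVP raises the barrier, counted from the separated molecules, by 2.7 kcal/mol; both barriers are in electronic energy in the gas phase. Then the level that keeps the basis set of the geometry: set against B3LYP-D3(BJ)/def2-SVP, PBE0-D3(BJ)/def2-SVP//B3LYP-D3(BJ)/def2-SVP moves the barrier, counted from the separated molecules, by 0.8 kcal/mol: the two values count as about the same; both barriers are in electronic energy in the gas phase.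

One last thing to vary: the surroundings of the molecules. For the first solvent, the barrier, counted from the separated molecules, rises by 1.4 kcal/mol on the way from the gas phase into a conductor-like polarizable continuum model of acetonitrile, at B3LYP-D3(BJ)/def2-SVP, in electronic energy, and the barrier, counted from the separated molecules, rises by 1.7 kcal/mol on the way from the gas phase into the SMD (solvation model based on density) continuum model of acetonitrile, at B3LYP-D3(BJ)/def2-SVP, in electronic energy. For the second solvent, the barrier, counted from the separated molecules, moves by 0.8 kcal/mol on the way from the gas phase into a conductor-like polarizable continuum model of toluene, at B3LYP-D3(BJ)/def2-SVP, in electronic energy: the two values count as about the same, and the barrier, counted from the separated molecules, rises by 1.4 kcal/mol on the way from the gas phase into the SMD (solvation model based on density) continuum model of toluene, at B3LYP-D3(BJ)/def2-SVP, in electronic energy.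

Where does the step lead once the ring is closed? The step has a reaction energy of -63.0 kcal/mol in electronic energy between the minima at the two ends of the path at ωB97M-V/def2-TZVP//B3LYP-D3(BJ)/def2-SVP in the gas phase. The geometry level gives a reaction energy of -55.9 kcal/mol in electronic energy between the minima at the two ends of the path at B3LYP-D3(BJ)/def2-SVP in the gas phase.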